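What can be read off the drawing before any energy is asked for? In the diene `[CH2:4]=[CH:3]/[CH:1]=[CH:7]/OC` a methoxy group sits on C7, at one end of the four-carbon chain that runs through C1 and C3 to the methylene end C4. In the second molecule, `[CH2:6]=[CH:2]C(=O)OC`, a methyl ester group sits on C2, next to the methylene end C6. C7-C2 forms and C4-C6 forms, so a ring of six atoms closes. C3-C1 rises to a double bond, while C3-C4, C1-C7 and C2-C6 drop to single bonds. The product `COC(=O)[C@H]1CCC=C[C@@H]1OC` carries the methoxy group and the ester group on neighbouring ring carbons. The transition state treated is the exo one, with the ester carbonyl group s-cis to the C2-C6 double bond.

How high would one put the climb from the structures alone? The forecaster reasoned that the methoxy group should make the diene a donor and that the ester group should make its partner an acceptor. It reasoned that this pairing should bring the barrier below that of an unsubstituted pair. The forecaster thought that the exo, s-cis arrangement should cost something on top. For the reaction energy, the forecaster argued that trading two pi bonds for two sigma bonds should release a great deal of energy.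

A number means nothing until its terms are fixed: unless something else is named, an energy here is an electronic energy at ωB97M-V/def2-TZVP on geometries from B3LYP-D3(BJ)/def2-SVP in the gas phase, and a barrier is counted from the separated molecules. On those terms the calculation gives a 16.5 kcal/mol barrier in electronic energy above the separated molecules at ωB97M-V/def2-TZVP//B3LYP-D3(BJ)/def2-SVP in the gas phase. On the height of the climb, the blind forecast of 21.0 kcal/mol for the barrier in electronic energy above the separated molecules at ωB97M-V/def2-TZVP//B3LYP-D3(BJ)/def2-SVP in the gas phase came out 4.5 kcal/mol too high. For the whole step the calculation gives a reaction energy of -42.4 kcal/mol in electronic energy between the separate, relaxed molecules of the two sides at ωB97M-V/def2-TZVP//B3LYP-D3(BJ)/def2-SVP in the gas phase. On that quantity, the blind forecast of -41.0 kcal/mol for the reaction energy in electronic energy between the separate, relaxed molecules of the two sides at ωB97M-V/def2-TZVP//B3LYP-D3(BJ)/def2-SVP in the gas phase came out 1.4 kcal/mol too high, which counts as a hit.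

From where is the climb counted? The two molecules form a complex on the way in, and from that zero the calculation gives a 19.8 kcal/mol barrier in electronic energy above the complex of the two partners at ωB97M-V/def2-TZVP//B3LYP-D3(BJ)/def2-SVP in the gas phase. At the level of the geometry itself, counted from the complex of the two partners the barrier in electronic energy at B3LYP-D3(BJ)/def2-SVP in the gas phase is 5.4 kcal/mol higher than counted from the separated molecules. Keep basis-set superposition in mind: with a double-zeta basis, partners that sit close use each other's basis functions, so the complex and the saddle point both come out a few kcal/mol too low relative to the separated molecules.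

What does the same geometry give at other levels? According to the calculation, the same saddle point gives a barrier in electronic energy above the separated molecules in the gas phase of 9.0 kcal/mol at B3LYP-D3(BJ)/def2-SVP, 13.4 kcal/mol at B3LYP-D3(BJ)/def2-TZVP, 15.6 kcal/mol at M06-2X/def2-TZVP, 17.0 kcal/mol at ωB97X-D/def2-TZVP and 16.5 kcal/mol at ωB97M-V/def2-TZVP. Against the geometry's own level, going from B3LYP-D3(BJ)/def2-SVP to B3LYP-D3(BJ)/def2-TZVP//B3LYP-D3(BJ)/def2-SVP, in electronic energy in the gas phase, raises the barrier, counted from the separated molecules, by 4.3 kcal/mol. With another functional, going from B3LYP-D3(BJ)/def2-SVP to M06-2X/def2-TZVP//B3LYP-D3(BJ)/def2-SVP, in electronic energy in the gas phase, raises the barrier, counted from the separated molecules, by 6.5 kcal/mol. With a third, going from B3LYP-D3(BJ)/def2-SVP to ωB97X-D/def2-TZVP//B3LYP-D3(BJ)/def2-SVP, in electronic energy in the gas phase, raises the barrier, counted from the separated molecules, by 8.0 kcal/mol.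

What does a surrounding medium do? For toluene the calculation finds that going from the gas phase to a conductor-like polarizable continuum model of toluene at B3LYP-D3(BJ)/def2-SVP, in electronic energy, moves the barrier, counted from the separated molecules, by 0.2 kcal/mol, which counts as about the same. For acetonitrile it finds that going from the gas phase to a conductor-like polarizable continuum model of acetonitrile at B3LYP-D3(BJ)/def2-SVP, in electronic energy, moves the barrier, counted from the separated molecules, by 0.3 kcal/mol, which counts as about the same.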